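I start with what hangs on the atoms that react in `COC(OC)/[C:6]([CH-:8][N+:2]#[C:4]C)=[N:9]\C>>COC(OC)[c:6]1[cH:8][n:2][c:4](C)[n:9]1C`. As drawn, from left to right, this step is a ring closure of a C-imidoyl nitrile ylide to an imidazole. On the left, C4 is the end carbon of the nitrile ylide and carries a methyl group. N9 is the imine nitrogen and carries a methyl group of its own. C6, at the other end of that carbon-nitrogen double bond, holds a dimethoxymethyl group. Its neighbour C8 holds one hydrogen and a formal negative charge. N2 stands between C8 and C4, with a formal positive charge and a triple bond to C4. This molecule is an open chain with no ring in it. On the right stands an imidazole, a neutral molecule with no formal charges on any atom. Its ring has five atoms. The new bond is C4-N9, and it closes the ring between the two atoms that carry methyl groups. No bond breaks as drawn. C6-N9 drops to a single bond. C8-C6 rises to a double bond. C4-N2, triple on the left, is a double bond on the right. N2 is now a ring nitrogen with no group on it. One set of geometries, optimised at B3LYP-D3(BJ)/def2-SVP, serves both levels; the energies are electronic, in the gas phase; a reaction energy is the difference between the reactant and the product, each at its lowest located minimum. From M06-2X/def2-TZVP to ωB97M-V/def2-TZVP this step's reaction energy goes from -68.0 kcal/mol to -70.2 kcal/mol: a shift of -2.2 kcal/mol. For this class (43 counted steps), the shift has a median of -1.8 kcal/mol, eight of ten from -2.5 kcal/mol to -1.3 kcal/mol; this step is among those counted and lies inside that span. As to a further step of the class, the class's rule gives that step's reaction energy at ωB97M-V/def2-TZVP as the one at M06-2X/def2-TZVP less 1.8 kcal/mol; 0.7 kcal/mol is the margin (how far that span reaches from its median); such a margin covers the move from one level to the other and says nothing of the error left at the second. On this step: -68.0 kcal/mol less 1.8 kcal/mol gives -69.8 kcal/mol; at ωB97M-V/def2-TZVP the calculation gives -70.2 kcal/mol; the difference, 0.4 kcal/mol, is inside the margin.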